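`C[C:4]([C:5](=[O:6])[NH:2]N)=[CH2:7]`

A methyl group sits on C4 and a terminal methylene carbon, C7, is double-bonded to it in `C[C:4]([C:5](=[O:6])[NH:2]N)=[CH2:7]>>C[C:4](=[C:5]=[O:6])[CH2:7][NH:2]N`; next to C4 stands the carbonyl carbon C5, which bears O6 and N2. A carbon-nitrogen bond forms, a carbon-nitrogen bond breaks, a carbon-carbon single bond becomes a double bond and a carbon-carbon double bond becomes a single bond: this step and the other members of its class, steps that start from one molecule, taken from two public data sets and computed anew, share this pattern of bonds. The class takes in which changing bonds share an atom and leaves out all else in a structure; in size the members go up to 9 non-hydrogen atoms. The reactant is the hydrazide of methacrylic acid, with an alkene and a carbonyl group meeting at C4. N2 bears one hydrogen and a terminal amino group, and C7 bears two hydrogens and has no bond to any nitrogen. Along the chain N2, C5, C4, C7, the nitrogen and the methylene end stand three bonds apart. The C7-N2 bond forms and the N2-C5 bond breaks. In the same step the C7-C4 bond drops to a single bond and the C4-C5 bond rises to a double bond. At the saddle point N2, C5, C4 and C7 form a four-membered ring, with O6 outside it. What is new in the product is a ketene unit, with C5 bonded to C4 and O6 alone, each through a double bond, and a hydrazine nitrogen, N2, on C7. In this class one molecule passes through the saddle point; level, geometries and harmonic frequencies: B3LYP-D3(BJ)/def2-SVP, gas phase; both barriers count from the minimum at the reactant end of the path. No vibration is ever at rest; what all of them keep at absolute zero is the zero-point energy, and its change enters the barrier. This step has an electronic barrier of 59.6 kcal/mol; with zero-point energy it stands at 58.4 kcal/mol: a correction of -1.2 kcal/mol. 165 steps of the class are counted: their median correction is -1.8 kcal/mol, and four of five run from -2.9 kcal/mol to -1.1 kcal/mol; this step's correction lies inside that range. To estimate a further step of this class, take 1.8 kcal/mol off its electronic barrier and expect to be within 1.1 kcal/mol, as for at least four in five counted steps. 59.6 kcal/mol less 1.8 kcal/mol leaves 57.8 kcal/mol; computed: 58.4 kcal/mol; the gap, 0.6 kcal/mol, lies inside the margin.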